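Let us begin with the frontier orbitals of the two molecules on our board. Partner A is `[CH2-:2][N+:3]#[C:6]C`, which bears C2, N3 and C6, and partner B is `C[C:9](C)=[N:4]CC#N`, which bears N4 and C9. Partner A has the HOMO of partner A at -5.3 eV at B3LYP-D3(BJ)/def2-SVP and the LUMO of partner A at -0.1 eV at B3LYP-D3(BJ)/def2-SVP. Partner B has the HOMO of partner B at -7.1 eV at B3LYP-D3(BJ)/def2-SVP and the LUMO of partner B at -0.6 eV at B3LYP-D3(BJ)/def2-SVP. Which way do electrons flow when these two meet? Crossing the orbitals over, we find that the gap from the HOMO of partner A to the LUMO of partner B at B3LYP-D3(BJ)/def2-SVP, 4.7 eV, is smaller than the gap from the HOMO of partner B to the LUMO of partner A at B3LYP-D3(BJ)/def2-SVP, 7.0 eV.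

Now we draw the whole step: `C[C:6]#[N+:3][CH2-:2].C[C:9](C)=[N:4]CC#N>>C[C:6]1=[N:3][CH2:2][N:4](CC#N)[C:9]1(C)C`. As drawn, from left to right, this step is a 1,3-dipolar cycloaddition of a nitrile ylide to an imine.

What has to change? Two bonds form, C6-C9 and C2-N4, C6-N3 drops from a triple to a double bond, and C9-N4 drops to a single bond. The product `C[C:6]1=[N:3][CH2:2][N:4](CC#N)[C:9]1(C)C` holds a five-membered ring. Next we look at what sits on the reacting atoms. C2 is a bare methylene end, and C6 carries one methyl group. C9 carries two methyl groups, and N4 carries a methylene that bears the cyano group. Do the two new bonds grow at one pace, and how much of each is there at the saddle point?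

The optimised saddle point has lengths of 2.18 Å for C6-C9 and 2.52 Å for C2-N4 at the transition state. At the other end of the path we find C6-C9 measuring 1.53 Å at the product end of the path and C2-N4 measuring 1.46 Å. By bond order is meant the Wiberg bond order in the IAO basis, by charge the IAO charge, at B3LYP-D3(BJ)/def2-SVP. How far has each new bond come? The bond order of C2-N4 at the transition state, 0.20, is smaller than that of C6-C9, 0.32. In terms of progress, C6-C9 has covered 34% of the way to its product bond order at the transition state, and C2-N4 has covered 20% of the way to its product bond order. The bonds already present carry a C9-N4 bond order of 1.56 and a C2-N3 bond order of 1.53. Where on the path are we standing? The saddle point is early, and the path has a single stage.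

Back to our question about the electrons: which partner gives them? At this point partner A has given up 0.23 e of charge at the transition state, and partner B has taken up 0.23 e of charge at the transition state.

Now we turn to energies. What follows is electronic energy with zero-point energy at ωB97M-V/def2-TZVP on geometries from B3LYP-D3(BJ)/def2-SVP in the gas phase wherever nothing else is named, with each barrier counted from the complex of the two partners. What does it cost to bend each partner into shape? The electronic distortion energy of partner B at B3LYP-D3(BJ)/def2-SVP in the gas phase, 8.9 kcal/mol, is smaller than that of partner A, 11.0 kcal/mol. Once the two are bent, the calculation has an electronic interaction energy of -19.4 kcal/mol between the two distorted partners at the transition state at B3LYP-D3(BJ)/def2-SVP in the gas phase.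

How high is the barrier, then? We arrive at a barrier of 11.8 kcal/mol in electronic energy with zero-point energy above the complex of the two partners at ωB97M-V/def2-TZVP//B3LYP-D3(BJ)/def2-SVP in the gas phase. And where does the step end? It closes with a reaction energy of -55.2 kcal/mol in electronic energy with zero-point energy between the minima at the two ends of the path at ωB97M-V/def2-TZVP//B3LYP-D3(BJ)/def2-SVP in the gas phase.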